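Bonds to make and bonds to break, in `CC(C)/[CH:3]=[S+:8]/[O-:1].C[C:4](c1ncco1)=[CH2:5]>>CC(C)[C@H:3]1[S:8][O:1][C@@:4](C)(c2ncco2)[CH2:5]1`: C3-C5 and O1-C4 are the two new bonds, and nothing on the drawing comes apart outright. C3-S8 drops to a single bond. C5-C4 drops to a single bond as well. S8-O1 is drawn as a single line on both sides of the arrow.

Take the left-hand partner. C3 carries a hydrogen and an isopropyl group and is double-bonded to S8. S8 bears the formal plus charge, and O1, attached to sulfur, bears the formal minus charge. That makes a chain of three atoms with C3 at one end and O1 at the other.

The other partner is an alkene. C4 carries a methyl group and an oxazole ring, joined through the ring carbon that stands between the ring nitrogen and the ring oxygen, and C5 is the bare methylene end. The oxazole ring and the isopropyl group keep all their bonds in this reaction, so both stay out of the count of changing bonds.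

Now join the ends. C3 bonds to the methylene end C5, and O1 bonds to C4, the carbon with the methyl group and the oxazole ring. That closes a five-membered ring, running C3, S8, O1, C4, C5 and back to C3, with sulfur and oxygen next to each other. The drawn product is a neutral ring, and the formal charges on S8 and O1 are gone. C4 now holds O1, C5, the methyl group and the oxazole ring. C3 holds a hydrogen, the isopropyl group, S8 and C5. The product as drawn therefore has two stereocentres, with C5 as the ring methylene between them. At the saddle point the reacting atoms form a ring of five atoms, and the transition state is exo. Endo and exo go by the alkene's methyl group here, and not by its aryl group. How high is the barrier to this ring closure?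

Each number in a solvent rests on single points at the gas-phase geometries, in electronic energy at B3LYP-D3(BJ)/def2-SVP, and is set against the gas phase; the barrier is counted from the complex of the two partners; up to 0.5 kcal/mol counts as about the same. The calculation gives a barrier of 10.0 kcal/mol in the gas phase. The conductor-like model raises the barrier by 0.2 kcal/mol in acetonitrile and raises it by 0.1 kcal/mol in toluene: both count as about the same as in the gas phase. SMD lowers the barrier by 0.2 kcal/mol in acetonitrile and lowers it by 0.2 kcal/mol in toluene: both count as about the same as in the gas phase. The conductor-like model and SMD lie within 0.5 kcal/mol of each other in the barrier, for each solvent. By charge is meant the IAO charge. The labelled atoms are C3, S8 and O1 of the three-atom chain and C4 and C5 of the alkene: C3-C5 and O1-C4 form, C3-S8 and C5-C4 drop to single bonds, and S8-O1 is drawn single on both sides. At the transition state the labelled atoms bear 0.29 e less charge, signs aside, than at the reactant end of the path. In every 100 steps computed alike whose labelled atoms bear over 0.10 e less charge, signs aside, at the transition state, acetonitrile in the conductor-like model lowers the barrier in 30, raises it in 35 and leaves it about the same in 35: this step belongs to the 35 with about the same barrier; in SMD acetonitrile leaves this step's barrier about the same. On the same geometries the more reliable ωB97M-V/def2-TZVP gives this step a gas-phase barrier of 18.2 kcal/mol.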